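`C[CH:3]=[N+:4]=[N-:2].CCOC(=O)C[C:5]#[CH:7]`

Two bonds have to be made in this step, C3-C5 and N2-C7: `C[CH:3]=[N+:4]=[N-:2].CCOC(=O)C[C:5]#[CH:7]>>CCOC(=O)C[C:5]1=[CH:7][N:2]=[N:4][C@@H:3]1C`. The diazo carbon C3, which bears the methyl group and a hydrogen, forms the new bond C3-C5 to the internal alkyne carbon C5. The terminal nitrogen N2 forms the new bond N2-C7 to the terminal alkyne carbon C7. Among the bonds already present, C3-N4 drops to a single bond, and C5-C7, triple in the alkyne, is a double bond in the product. In the product, C3, N4, N2, C7 and C5 make up a ring of five atoms, with the methyl group on C3 and the methylene group of the ethyl ester arm on C5. As drawn, from left to right, this step is a 1,3-dipolar cycloaddition of a diazo compound to an alkyne.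

How high is the barrier at each level of theory, and how far apart do the numbers lie? What reaction energy does each level give? The saddle point and the minima on both sides were optimised at B3LYP-D3(BJ)/def2-SVP in the gas phase, and every other level below is a single point on those geometries. At the saddle point the reacting atoms form a ring of five atoms. The level is B3LYP-D3(BJ)/def2-SVP in the gas phase, the energies are given in electronic energy and a barrier is counted from the separated molecules, unless something else is named.

The shifts come before the barriers themselves. Going from B3LYP-D3(BJ)/def2-SVP to B3LYP/6-31G(d)//B3LYP-D3(BJ)/def2-SVP, in electronic energy in the gas phase, raises the barrier, counted from the separated molecules, by 5.7 kcal/mol. On the same geometries, going from B3LYP-D3(BJ)/def2-SVP to B3LYP/def2-SVP//B3LYP-D3(BJ)/def2-SVP, in electronic energy in the gas phase, raises the barrier, counted from the separated molecules, by 7.1 kcal/mol. The remaining two levels each bring a functional and a basis set of their own. For the first of them, going from B3LYP-D3(BJ)/def2-SVP to M06-2X/6-311+G(d,p)//B3LYP-D3(BJ)/def2-SVP, in electronic energy in the gas phase, raises the barrier, counted from the separated molecules, by 3.5 kcal/mol. Closing the series, going from B3LYP-D3(BJ)/def2-SVP to ωB97M-V/def2-TZVP//B3LYP-D3(BJ)/def2-SVP, in electronic energy in the gas phase, raises the barrier, counted from the separated molecules, by 3.8 kcal/mol.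

Now the barriers, in the same order of levels. The starting point is the geometry's own level, where the calculation gives a barrier that comes to 10.9 kcal/mol above the separated molecules, in electronic energy at B3LYP-D3(BJ)/def2-SVP in the gas phase. The first single point puts the saddle point at a barrier that comes to 16.6 kcal/mol above the separated molecules, in electronic energy at B3LYP/6-31G(d)//B3LYP-D3(BJ)/def2-SVP in the gas phase. The second yields a barrier that comes to 18.0 kcal/mol above the separated molecules, in electronic energy at B3LYP/def2-SVP//B3LYP-D3(BJ)/def2-SVP in the gas phase. Next in the series stands a barrier that comes to 14.4 kcal/mol above the separated molecules, in electronic energy at M06-2X/6-311+G(d,p)//B3LYP-D3(BJ)/def2-SVP in the gas phase. The last entry is a barrier that comes to 14.7 kcal/mol above the separated molecules, in electronic energy at ωB97M-V/def2-TZVP//B3LYP-D3(BJ)/def2-SVP in the gas phase.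

The two ends of the path remain, taken level by level in the same order. The geometry's own level assigns the step a reaction energy of -59.1 kcal/mol between the separate, relaxed molecules of the two sides, in electronic energy at B3LYP-D3(BJ)/def2-SVP in the gas phase. Next comes a reaction energy of -56.3 kcal/mol between the separate, relaxed molecules of the two sides, in electronic energy at B3LYP/6-31G(d)//B3LYP-D3(BJ)/def2-SVP in the gas phase. After that stands a reaction energy of -52.3 kcal/mol between the separate, relaxed molecules of the two sides, in electronic energy at B3LYP/def2-SVP//B3LYP-D3(BJ)/def2-SVP in the gas phase. The step then shows a reaction energy of -58.8 kcal/mol between the separate, relaxed molecules of the two sides, in electronic energy at M06-2X/6-311+G(d,p)//B3LYP-D3(BJ)/def2-SVP in the gas phase. The series ends on a reaction energy of -61.0 kcal/mol between the separate, relaxed molecules of the two sides, in electronic energy at ωB97M-V/def2-TZVP//B3LYP-D3(BJ)/def2-SVP in the gas phase.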